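Here is the step I am stuck on, `C1CC1[CH2:3][OH:6].C/[CH:1]=[N:8]/C>>C1CC1[CH:3]=[O:6].C[CH2:1][NH:8]C`: how high is its barrier, and what does its transition state look like?

Seeing only these structures, the forecaster thought that H3 would travel as a hydride from C3 to C1, and that H6 would travel as a proton from O6 to N8. Let us go slowly and put names on everything before we follow that thought further. As drawn, from left to right, this step is an uncatalysed transfer of two hydrogens from an alcohol to an imine. Partner A is `[OH:6][CH2:3]C1CC1`, which bears H3, C3, H6 and O6, and partner B is `C/[CH:1]=[N:8]/C`, which bears C1 and N8.

Now read the drawing with me. In partner A, C3 bears a three-membered carbon ring, H3 and O6, and O6 bears H6. In partner B, C1 and N8 share a double bond, and each of those two atoms carries a methyl group. Compare the two sides of the arrow. H3-C3 and O6-H6 break, while H3-C1 and H6-N8 form. C3-O6 rises to a double bond, and C1-N8 drops to a single bond.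

With that in front of us, we can return to the forecaster. The forecaster reasoned that a cyclic transfer with no metal or acid to organize the partners would carry a penalty. The forecaster expected the strong H3-C3 bond to be largely broken on the way up. It thought the hydride would have to cross between two carbons that were only weakly prepolarized. The forecaster judged C1 to be a moderate hydride acceptor and N8 a good proton acceptor, so it expected the proton to run ahead of the hydride. The forecaster expected the cyclopropyl group on C3 to lower the barrier a little through its bent bonds. The forecaster reasoned that the penalty and the strong bond would outweigh that help. It reasoned that the reaction would be roughly thermoneutral, so it pictured the transition state near the middle of the path. The forecaster concluded that the H3-C3 bond would be stretched, that the H6-N8 bond would already be short, and that the transition state would be central.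

Now let us turn to the calculation, and begin with the frontier orbitals. Take the HOMO of partner A at -7.2 eV at B3LYP-D3(BJ)/def2-SVP and the LUMO of partner A at 1.4 eV at B3LYP-D3(BJ)/def2-SVP. Beside them stand the HOMO of partner B at -6.7 eV at B3LYP-D3(BJ)/def2-SVP and the LUMO of partner B at 0.1 eV at B3LYP-D3(BJ)/def2-SVP. The gap from the HOMO of partner B to the LUMO of partner A at B3LYP-D3(BJ)/def2-SVP, 8.1 eV, is larger than the gap from the HOMO of partner A to the LUMO of partner B at B3LYP-D3(BJ)/def2-SVP, 7.3 eV.

Next come the energies. Energies are given in electronic energy at ωB97M-V/def2-TZVP//B3LYP-D3(BJ)/def2-SVP in the gas phase, unless something else is named, and a barrier is counted from the separated molecules. The step has a -5.8 kcal/mol reaction energy in electronic energy between the separate, relaxed molecules of the two sides at ωB97M-V/def2-TZVP//B3LYP-D3(BJ)/def2-SVP in the gas phase. For the climb itself, the calculation gives a barrier in electronic energy above the separated molecules at ωB97M-V/def2-TZVP//B3LYP-D3(BJ)/def2-SVP in the gas phase that comes to 29.6 kcal/mol. The blind forecast of 38.0 kcal/mol for the barrier in electronic energy above the separated molecules at ωB97M-V/def2-TZVP//B3LYP-D3(BJ)/def2-SVP in the gas phase was 8.4 kcal/mol too high.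

Let us look at the saddle point next, one bond at a time. On the carbon side, compare H3-C3 at 1.11 Å at the reactant end of the path with H3-C3 at 1.27 Å at the transition state. The forecast of 1.40 Å for H3-C3 was 0.13 Å too long. On the nitrogen side, take H6-N8 at 1.02 Å at the product end of the path as the mark, and beside it H6-N8 at 1.15 Å at the transition state. The forecast of 1.25 Å for H6-N8 was 0.10 Å too long, which counts as a hit. The two remaining bonds of the transfer show H3-C1 at 1.54 Å and O6-H6 at 1.36 Å.

Lengths alone leave one question open, and for that we need another measure. The bond orders are of Wiberg's kind, in the IAO basis and the charges are IAO charges, at B3LYP-D3(BJ)/def2-SVP. How far has each bond come? H3-C3 stands at 36% of its change in bond order at the transition state, and O6-H6 stands at 63% of its change in bond order. On the receiving side, H3-C1 stands at 34% of its change in bond order, and H6-N8 stands at 62% of its change in bond order. The four forming and breaking bonds have made 49% of their change in bond order on average, and the computed structure has a synchronicity of 0.81 at the transition state. What about charge passing between the partners? Partner B has given up 0.04 e of charge at the transition state, and partner A has taken up 0.04 e of charge at the transition state. The path has a single stage. Concerning the look of the saddle point, the blind forecast that the transition state would be central holds: this is a central transition state.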